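In `C[c:7]1[n:8][n:2][cH:6][n:9][n:11]1.COC(=O)[C:4]#[C:1]C(F)(F)F>>COC(=O)[C:4]1=[C:1](C(F)(F)F)[C@@:7]2(C)[N:8]=[N:2][C@@H:6]1[N:9]=[N:11]2`, two bonds have to be made, C7-C1 and C6-C4, and none is broken outright. The step drawn here, read from left to right, is a Diels-Alder reaction of an azine with an alkyne. The azine, `C[c:7]1[n:8][n:2][cH:6][n:9][n:11]1`, is a six-membered ring of four nitrogen atoms and two carbon atoms, running C7, N8, N2, C6, N9, N11 and closing back on C7. Its two ring carbons are the atoms that react: C7 carries a methyl group and C6 carries a hydrogen. Two nitrogen atoms lie between them along each side of the ring. The alkyne, `COC(=O)[C:4]#[C:1]C(F)(F)F`, has its triple bond between C1 and C4; C1 bears the trifluoromethyl group and C4 the methyl ester group. The new bonds join the methyl-bearing C7 to the trifluoromethyl-bearing C1 and the hydrogen-bearing C6 to the ester-bearing C4. The product, `COC(=O)[C:4]1=[C:1](C(F)(F)F)[C@:7]2(C)[N:11]=[N:9][C@H:6]1[N:2]=[N:8]2`, is bicyclic, with C7 and C6 as bridgeheads linked by three bridges of two atoms each: C1-C4, N8-N2 and N11-N9. C1-C4 is a double bond in the product. N8-N2 and N11-N9 each rise to a double bond, while C7-N8, C7-N11, C6-N9 and N2-C6 each drop to a single bond. C7 now has four neighbours other than hydrogen: the methyl carbon, C1, N8 and N11. C6 is bonded to its hydrogen, C4, N2 and N9. Both bridgeheads are stereocentres as drawn. All energies are electronic energies in the gas phase; each reaction energy is taken between the separate, relaxed molecules of the two sides; both levels are run on one set of geometries, from B3LYP-D3(BJ)/def2-SVP. The reaction energy of this step is -35.7 kcal/mol at B3LYP/def2-SVP, -46.5 kcal/mol at B3LYP-D3(BJ)/def2-SVP, a shift of -10.8 kcal/mol. Over 182 counted steps of this class, the shift has its median at -8.8 kcal/mol; -11.0 kcal/mol to -6.9 kcal/mol holds eight of ten; among those counted, this step lies inside that span. Given a further step of the class, the class's rule gives that step's reaction energy at B3LYP-D3(BJ)/def2-SVP as the one at B3LYP/def2-SVP less 8.8 kcal/mol, with a margin of 2.2 kcal/mol (how far that span reaches from its median); such a margin covers the move from one level to the other and says nothing of the error left at the second. This step by the rule: -35.7 kcal/mol less 8.8 kcal/mol comes to -44.5 kcal/mol; the value computed at B3LYP-D3(BJ)/def2-SVP is -46.5 kcal/mol; the two values lie 2.0 kcal/mol apart, inside the margin; taken over unchanged, the value at B3LYP/def2-SVP would lie 10.8 kcal/mol from the one at B3LYP-D3(BJ)/def2-SVP.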